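`[Pd:4]([Br:2])([CH2:1][CH2:3]c1c(-c2ccc(cc2)Cl)c(Br)c(C(=O)OCC)[nH]1)<-[P:5](C(C)(C)C)(C(C)(C)C)c1ccccc1-c1ccccc1>>[PdH:4]<-1(<-[P:5](c2c(-c3ccccc3)cccc2)(C(C)(C)C)C(C)(C)C)(<-[CH2:1]=[CH:3]1c1c(-c2ccc(Cl)cc2)c(c([nH]1)C(=O)OCC)Br)[Br:2]`

Begin at the ethyl ester, which sits on a pyrrole ring beside the ring nitrogen and its hydrogen. Walking round the ring from there, the next carbon carries bromine, the next a phenyl ring with chlorine at its para position, and the last, again beside the nitrogen, carries the side chain. That chain starts at C3, which holds H3, and runs through the methylene carbon C1 to Pd4.

What happens here is the loss of a beta hydrogen from a palladium alkyl to the metal. The ring and the ester come through the step unchanged in the drawing, and the answer therefore stays around the metal. The energies and structures stem from a neural network potential, OrbMol v2.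

The metal centre comes next. The ligands of Pd4 at the start include a biphenylyl di-tert-butylphosphine and bromide. Counting the drawn bonds on Pd4 gives Br2, P5 and C1. At the start H3 and C3 are held by Pd4 in an agostic contact that is not drawn. The atoms to follow are H3, C3 and C1. As drawn, Pd4-H3 forms, and C3-H3 breaks; C3 joins Pd4 as part of the bound alkene. At the start C1 stands across Pd4 from P5, at the end the former H3 from Br2, and no rearranged form was calculated.

The drawing leaves several questions open. How far has H3 left C3 at the transition state, and how near to Pd4 is it by then? Does C3 come in towards the metal while C1 stays attached? Does the C1-C3 link reach alkene length before the end? What happens to P5 and Br2 as the hydrogen crosses?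

The hydrogen answers first. C3-H3 passes from 1.18 Å at the start to 1.63 Å at the saddle. Pd4-H3 is 1.55 Å at the saddle point and 1.52 Å at the end. The carbons follow. At the start Pd4-C3 is 2.37 Å, at the transition state 2.26 Å. At the start Pd4-C1 is 2.00 Å, at the saddle point 2.13 Å, at the end 2.31 Å. C1-C3 passes from 1.49 Å through 1.41 Å at the transition state to 1.36 Å. The remaining ligands complete the picture. Pd4-P5 measures 2.36 Å at the saddle, against 2.45 Å at the start and 2.29 Å at the end. Pd4-Br2 runs from 2.47 Å through 2.53 Å at the saddle point to 2.55 Å.

The energies come last. OrbMol v2 imitates ωB97M-V/def2-TZVPD, and a small network taught at this level on similar steps corrected the electronic energies. Zero-point energy is left out of the electronic energies, and a hydrogen moves in this step. Numbers mean gas-phase electronic energy, counted from the starting minimum. This step crosses a 3.2 kcal/mol barrier. The path was followed from a single initial conformer. The end lies 10.3 kcal/mol below the start.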